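In `C[C:6](C)=[CH2:1].C=[C:3]=[CH:9][CH:7](C)N>>C=[C:3](/[CH:9]=[C:7](/C)N)[C:6](C)(C)[CH3:1]`, the bonds to be made are C1-H7 and C6-C3, and the bond to be broken is C7-H7. A class here gathers steps in which the same bonds change; in this step a carbon-carbon bond forms, a carbon-hydrogen bond forms, a carbon-hydrogen bond breaks, a carbon-carbon single bond becomes a double bond and two carbon-carbon double bonds become single bonds; its fellow members are steps that start from two molecules, from a public data set, recomputed here. Membership goes by the changing bonds and by which of them share an atom, not by what else the molecules bear; the largest member has 10 non-hydrogen atoms. One molecule, `[CH2:1]=[C:6](C)C`, is isobutene: C6 carries two methyl groups and is double-bonded to C1, a methylene carbon. The other, `C=[C:3]=[CH:9][CH:7](C)N`, is an allene that bears a primary amine on its side chain. Its central carbon, C3, is double-bonded on one side to a terminal methylene group and on the other to C9. C9 carries one hydrogen and a single bond to C7, and C7 carries a methyl group, an amino group and H7. The new C6-C3 bond links the disubstituted carbon of the alkene to the central carbon of the allene. The new C1-H7 bond places on the methylene end of the alkene the hydrogen that C7 gives up. C6-C1 drops to a single bond, C3-C9 drops to a single bond, and C7-C9 rises to a double bond. At the saddle point the reacting atoms form a ring of six atoms: C1, C6, C3, C9, C7 and H7. The product, `C=[C:3](/[CH:9]=[C:7](/C)N)[C:6](C)(C)[CH3:1]`, carries on C3 a tert-butyl group made up of C6, C1 and the two methyl groups of the alkene, and C1 is now one of its three methyl carbons. The terminal methylene group on C3 and the C7-C9 double bond make the product a diene, and the amino group on C7 makes it an enamine. Both barriers are electronic energies in the gas phase, counted from the separated molecules, on geometries from B3LYP-D3(BJ)/def2-SVP. +9.6 kcal/mol: by so much this step's barrier moves from B3LYP-D3(BJ)/def2-SVP, 29.1 kcal/mol, to ωB97M-V/def2-TZVP, 38.7 kcal/mol. The class's own record, 41 steps computed alike: a median move of +8.4 kcal/mol, eight of ten from +7.5 kcal/mol to +10.1 kcal/mol: this step lies inside that span. In eight of ten or more of these steps the class's median, added to the barrier at B3LYP-D3(BJ)/def2-SVP, gave the barrier at ωB97M-V/def2-TZVP to within 1.7 kcal/mol: on a next step of the class computed alike allow for that much. This step's own barriers, 29.1 kcal/mol at B3LYP-D3(BJ)/def2-SVP and 38.7 kcal/mol at ωB97M-V/def2-TZVP, differ by 9.6 kcal/mol; the sum with the median, 37.5 kcal/mol, is 1.2 kcal/mol off, within the allowance. The 41 steps counted include this step.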